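The bonds that have to break in `N#C[C:7]1=[C:6](c2cccc(F)c2)[O:9][C:3](=[O:5])[C:4]1=[O:1]>>N#C[C:7]([C:6](c1cccc(F)c1)=[O:9])=[C:4]=[O:1].[C-:3]#[O+:5]` are O9-C3 and C3-C4. The step drawn here, read from left to right, is a loss of carbon monoxide from a furan-2,3-dione to an alpha-oxoketene.

The reactant ring has five atoms. Going round it, C3 is bonded to O9 and C4, C4 to C7, C7 to C6, and C6 back to O9. C3 carries O5 and C4 carries O1, each as a carbonyl oxygen. C7 bears the cyano group, and C6 bears the ring with the fluorine. C3 is the ring atom that has to part from both of its ring neighbours, and it leaves with O5 as `[C-]#[O+]`. The other fragment, `N#C[C:7](=[C:4]=[O:1])[C:6](=[O:9])c1cccc(F)c1`, is an open chain. In it, C4 is bonded to O1 and C7, with a double bond to each, and O9 is a carbonyl oxygen on C6. As drawn, C4-C7 rises to a double bond, O9-C6 rises to a double bond, C7-C6 drops to a single bond, and C3-O5 rises to a triple bond in the carbon monoxide. The cyano group and the fluorine-bearing ring stay attached to C7 and C6 throughout the drawing. No atoms that stand apart in the reactant end up bonded.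

The bonds to follow along the path are the two at C3. By bond order is meant the Wiberg bond order in the IAO basis, by charge the IAO charge. Do O9-C3 and C3-C4 change together, or one after the other? Along the path O9-C3 changes before C3-C4. In the calculation, O9-C3 reaches half of its change at 24% of the stretch of the path in which the bonds change, and C3-C4 reaches half of its change at 44% of that stretch.

Energies come in with the path itself. The level is B3LYP-D3(BJ)/def2-SVP in the gas phase and the energies are given in electronic energy, unless something else is named; a barrier is counted from the minimum at the reactant end of the path. Take O9-C3 and C3-C4: at 24% of the stretch of the path in which the bonds change the electronic energy at B3LYP-D3(BJ)/def2-SVP in the gas phase is 22.4 kcal/mol above the minimum at the reactant end of the path, with O9-C3 at 1.83 Å (bond order 0.49), C3-C4 at 1.74 Å (0.72).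

Where does the transition state lie? The transition state lies at 57% of the stretch of the path in which the bonds change. Its height in the calculation is a barrier in electronic energy above the minimum at the reactant end of the path at B3LYP-D3(BJ)/def2-SVP in the gas phase that comes to 32.2 kcal/mol. Beside it stands a barrier in electronic energy above the minimum at the reactant end of the path at ωB97M-V/def2-TZVP//B3LYP-D3(BJ)/def2-SVP in the gas phase that comes to 28.8 kcal/mol. The path runs in two stages through a single transition state, with no minimum between them.

How far have the two breaking bonds changed at the transition state? The two breaking bonds have made 76% of their change in bond order at the transition state, on average: by that measure (under 40% early, over 60% late) it is late; where it lies on the way, in per cent of the stretch, is another measure.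

Then look again at O9-C3 and C3-C4: at 74% of the stretch of the path in which the bonds change the electronic energy at B3LYP-D3(BJ)/def2-SVP in the gas phase is 31.4 kcal/mol above the minimum at the reactant end of the path, with O9-C3 at 2.33 Å (bond order 0.10), C3-C4 at 2.42 Å (0.14). At 74% of that stretch the path is not yet at its end: the energy there lies 8.0 kcal/mol above the minimum at the product end of the path. For the step, the calculation finds a reaction energy of 23.4 kcal/mol in electronic energy between the minima at the two ends of the path at B3LYP-D3(BJ)/def2-SVP in the gas phase. B3LYP-D3(BJ)/def2-SVP puts this step's reaction energy too high: on the same geometries ωB97M-V/def2-TZVP gives +14.6 kcal/mol.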